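What did the forecaster think on seeing `C[C:5](O)([OH:8])[C-:2]=[NH2+:3]`? The forecaster thought of a divalent carbon at C2 that leans on the lone pair of N3. Next to it stands C5, which as drawn bears a methyl group and two hydroxyl groups. Set that beside the product, `C/[C:5](O)=[C:2](\[NH2:3])[OH:8]`. One hydroxyl group, the one with O8, sits on C5 in the reactant and on C2 in the product. So C2-O8 forms and C5-O8 breaks, and the three reacting atoms make a ring of three at the saddle point.

How high should the barrier be? The forecaster reasoned that donation from nitrogen would make C2 a poorer taker of the migrating group, and that this should push the barrier up. Against that, the forecaster argued that O8 could bridge toward C2 with a lone pair. It reasoned that the hydroxyl group staying on C5 would steady positive charge there as C5-O8 loosened. A hydrogen shift was thought to cost a great deal, so the forecaster expected the hydroxyl shift to come in clearly below it.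

And the geometry? The forecaster expected C5-O8 to be stretched but not gone, and it expected the C2-O8 contact to be still long compared with its final value. The forecaster assumed a strongly downhill step from a divalent carbon to a closed-shell alkene. From that and from the long forming bond, the forecaster concluded that the transition state would be early.

The saddle point and the energies are the RGD1 data set's: electronic energies at B3LYP-D3/TZVP in the gas phase, each side as the set optimised it. The set assigned the saddle point to this reaction with a trained classifier and reports no path followed from it at a DFT level. Bond orders (Wiberg, IAO basis) and IAO charges are ours, at B3LYP-D3(BJ)/def2-SVP on the set's geometries.

You begin with the ring. For the forming bond the optimised saddle point has C2-O8 at 1.72 Å at the transition state. Against that number, the forecast of 1.90 Å for C2-O8 was 0.18 Å too long. What about the bond to C5? There you find C5-O8 at 1.95 Å. The forecast of 1.85 Å for C5-O8 was 0.10 Å too short, which counts as a hit.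

How far has each bond come? In terms of bond order, C2-O8 has made 54% of its change in bond order, and C5-O8 has made 68% of its change in bond order. Put the two into one figure: on average the two forming and breaking bonds stand at 61% of their change in bond order. On where that places the saddle point: the blind forecast that the transition state would be early does not hold: the transition state is late.

Now the energies. Between the two sides the calculation finds a reaction energy of -21.7 kcal/mol. The way back has a reverse barrier of 66.2 kcal/mol above the product. In the forward direction you meet a 44.4 kcal/mol barrier above the reactant. Here the blind forecast of 22.0 kcal/mol for the barrier was 22.4 kcal/mol too low.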